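The forecaster could see the two drawn structures, the list of bonds that change, the level of theory and the medium; it could see no energy, no length and no bond order from the calculation. The reactant `[CH2-][C:6]1=[N:3]CC=[N+:5]1C` is a ring of five atoms. Its ring carbon C6 carries an exocyclic methylene carbon drawn with a negative formal charge, and its methylated ring nitrogen N5 is drawn with a positive one. The product `C=[C:6]=[N:3]C/C=[N:5]/C` is an open chain without formal charges. In it C6 stands between the former methylene carbon and N3 in a pair of cumulated double bonds, and N5 ends an imine that keeps the methyl group. As drawn, one bond is cut: N5-C6 breaks, and the ring opens.

The forecaster pictured the lone pair of the methylene carbon pushing toward C6 while the pair of the breaking bond would stay on N5. It reasoned that this pair would cancel the positive charge on the nitrogen. The forecaster thought that the ring would have no special stabilization to give up. It reasoned that passing from a charge-separated reactant to a neutral product should release energy, and that this should bring the barrier down. The forecaster argued that a carbon-nitrogen single bond would still need to be stretched a good way before the cumulated geometry and the loss of charge could pay back, so a real barrier was expected. N5-C6 was expected to be stretched well past an ordinary length at the saddle point. The transition state was guessed to be central.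

The geometry comes before the energies. The path starts with N5-C6 at 1.51 Å at the reactant end of the path, and the calculation then gives N5-C6 at 1.84 Å at the transition state. On this length, the forecast of 1.98 Å for N5-C6 was 0.14 Å too long, which counts as a hit.

The next question is how high the saddle point lies. For the energies, barriers are counted from the minimum at the reactant end of the path; unless something else is named they are given in electronic energy, in the gas phase, at ωB97M-V/def2-TZVP//B3LYP-D3(BJ)/def2-SVP. The calculation gives a barrier of 5.7 kcal/mol in electronic energy above the minimum at the reactant end of the path at ωB97M-V/def2-TZVP//B3LYP-D3(BJ)/def2-SVP in the gas phase. On the barrier, the blind forecast of 21.0 kcal/mol for the barrier in electronic energy above the minimum at the reactant end of the path at ωB97M-V/def2-TZVP//B3LYP-D3(BJ)/def2-SVP in the gas phase was 15.3 kcal/mol too high. The opening of the ring comes out with a reaction energy of -10.6 kcal/mol in electronic energy between the minima at the two ends of the path at ωB97M-V/def2-TZVP//B3LYP-D3(BJ)/def2-SVP in the gas phase.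

What remains is how far the electrons have moved at the saddle point. For this question, bond orders are Wiberg bond orders in the IAO basis and charges are IAO charges, at B3LYP-D3(BJ)/def2-SVP. The calculation gives a bond order of 0.49 for N5-C6 at the transition state and a bond order of 1.68 for N3-C6. As for the course of the path, along the path the bonds change in one stage. By the same count, N5-C6 has made 45% of its change in bond order at the transition state. On the place of the saddle point along the path, the blind forecast that the transition state would be central holds: the transition state is central.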